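The question is how high the barrier lies for the step `C[C@]1(Br)C[C@H:3]2[CH:5]=[CH:9][C@@H:7]1[C:2](=O)[O:4]2>>O=[C:2]=[O:4].C[C@]1(Br)C[CH:3]=[CH:5][CH:9]=[CH:7]1` and what its transition state looks like.

A forecaster looking at this step had the structures, the bonds that change, the level and the medium, and had no number of the calculation in hand. The step drawn here, read from left to right, is a retro-Diels-Alder loss of carbon dioxide from the bicyclic adduct of a 2-pyrone and an alkene. The drawing holds a six-membered carbocycle, bridged across two of its ring atoms by an ester group. C2 carries the carbonyl oxygen and is attached to C7, and O4 ties C2 to C3. On one side of the carbocycle, C3 and C7 are linked through the alkene C9-C5. On the other side they are linked through a methylene and the carbon that bears the methyl group and the bromine. Two bonds break, C7-C2 and C3-O4, and the bridge leaves as carbon dioxide. In the drawn product, C7-C9 and C5-C3 have each risen to a double bond, C9-C5 has dropped to a single bond, and O4-C2 has risen to a double bond.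

The forecaster pictured C7-C2 and C3-O4 lengthening in one transition state, but it expected them to stretch unequally. It reasoned that C7-C2 could stretch far since C2 would gain stabilization on its way to linear carbon dioxide. C3-O4 should need less stretching since its cleavage would place negative character on an oxygen in a carboxylate-like group. The forecaster concluded that C7-C2 would be the longer of the two at the transition state. The forecaster reasoned that a loss of carbon dioxide of this kind should need heating, and it inferred the size of the barrier from that. The forecaster judged that both bonds would be substantially stretched and that a strong exothermic drive would go with them, and it concluded that the transition state should be central.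

The geometry comes first. The two bonds that break begin with a C7-C2 distance of 1.54 Å at the reactant end of the path and a C3-O4 distance of 1.45 Å. At the saddle point the optimised structure has a C7-C2 distance of 1.79 Å at the transition state. The forecast of 2.25 Å for C7-C2 came out 0.46 Å too long. The carbon-oxygen bond at that same saddle point shows a C3-O4 distance of 2.19 Å. The forecast of 2.10 Å for C3-O4 came out 0.09 Å too short, which counts as a hit. The forecast that C7-C2 would be the longer of the two at the transition state does not hold.

Next comes the energy of the step. The level is B3LYP-D3(BJ)/def2-SVP in the gas phase, the energies are given in electronic energy and a barrier is counted from the minimum at the reactant end of the path, unless something else is named. The climb to the saddle point comes out as a barrier of 30.3 kcal/mol at B3LYP-D3(BJ)/def2-SVP in the gas phase, in electronic energy, above the minimum at the reactant end of the path. The blind forecast of 32.0 kcal/mol for the barrier in electronic energy above the minimum at the reactant end of the path at B3LYP-D3(BJ)/def2-SVP in the gas phase came out 1.7 kcal/mol too high, which counts as a hit. The step as a whole carries a -11.6 kcal/mol reaction energy at B3LYP-D3(BJ)/def2-SVP in the gas phase, in electronic energy, between the minima at the two ends of the path.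

What remains is the look of the transition state, and for that the bonds are read by their orders. By bond order is meant the Wiberg bond order in the IAO basis, by charge the IAO charge. The bond order of C7-C2 at the transition state, 0.59, is larger than that of C3-O4, 0.27. Within the carbocycle the saddle point carries a C5-C3 bond order of 1.42 at the transition state, a C7-C9 bond order of 1.24 and a C9-C5 bond order of 1.48. The departing bridge has an O4-C2 bond order of 1.50. Turning to progress along the path, C7-C2 has made 36% of its change in bond order. For the other breaking bond, C3-O4 has made 70% of its change in bond order. C3-O4 is further along than C7-C2 at the transition state. The path runs in one stage. The two breaking bonds have made 53% of their change in bond order on average at the transition state. As for the place of the saddle point on the path, the blind forecast that the transition state would be central holds: this is a central transition state. On the same geometries the more reliable ωB97M-V/def2-TZVP gives this step a barrier of 37.3 kcal/mol and a reaction energy of -6.9 kcal/mol.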